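Exam question: which bonds change in the step `N[C:7](=O)[O:6]/[CH:9]=[CH:3]/O>>N[C:7](=O)[C@@H:3](O)[CH:9]=[O:6]`, and what is its barrier? The ring of atoms in which the bonds change consists of C7, O6, C9 and C3, four atoms at the saddle point. A carbon-carbon bond forms, a carbon-oxygen bond breaks, a carbon-oxygen single bond becomes a double bond and a carbon-carbon double bond becomes a single bond: this step and the other members of its class, steps that start from one molecule, taken from a public data set and computed anew, share this pattern of bonds. The sorting looks at the changing bonds and at which of them share an atom, at nothing beyond in the molecule; the members hold up to 10 non-hydrogen atoms. The reactant is a single open-chain molecule, an enediol that carries a carbamate group on one of its oxygens. C7 is the carbonyl carbon of that group: it bears the amino group, the carbonyl oxygen and a single bond to O6. O6 links C7 to C9, one end of the carbon-carbon double bond C9-C3. C9 carries one hydrogen. C3, the other end, carries one hydrogen and a hydroxyl group, and as drawn this hydroxyl group stands trans to O6 across the double bond. Along the chain, O6 and C9 lie between C7 and C3. In the step, the new bond C7-C3 forms and C7-O6 breaks. C9-O6 rises to a double bond, and C9-C3 drops to a single bond. What is new in the product is an amide group on C3, now a stereocentre that bears the hydroxyl group and a hydrogen, and an aldehyde group at C9. In this class one molecule passes through the saddle point; its barriers here are measured from the minimum at the reactant end of the path, at B3LYP-D3(BJ)/def2-SVP, gas phase, on that level's own geometries and harmonic frequencies. The energy that vibrations keep at absolute zero, the zero-point energy, differs between starting point and saddle point: that difference is added to the electronic barrier. For this step the calculation gives 66.2 kcal/mol in electronic energy and 65.1 kcal/mol with zero-point energy: its correction is -1.1 kcal/mol. 79 steps counted for the class: a median correction of -2.3 kcal/mol, four in five between -3.1 kcal/mol and -1.4 kcal/mol; this step's correction lies over that range. A margin of 0.9 kcal/mol around the electronic barrier less 2.3 kcal/mol took in at least four in five of these steps: keep it for a further step. Here: 66.2 kcal/mol less 2.3 kcal/mol leaves 63.9 kcal/mol, against 65.1 kcal/mol computed: 1.2 kcal/mol apart, outside the margin.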